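For the step `[H]/N=[C:6](/C(=C)C)[CH2:9][CH2:7][NH2:5]>>[CH2:9]=[CH2:7].[H]/N=[C:6](/C(=C)C)[NH2:5]`, which bonds change between which atoms, what is its barrier, and what margin belongs to a further step of its class?

The ring of the reacting atoms at the saddle point has four members: C6, N5, C7 and C9. The class of this step gathers steps that start from one molecule, drawn from two public data sets and recomputed at one level, in each of which, as here, a carbon-nitrogen bond forms, a carbon-carbon bond breaks, a carbon-nitrogen bond breaks and a carbon-carbon single bond becomes a double bond. The sorting looks at the changing bonds and at which of them share an atom, at nothing beyond in the molecule; the members hold up to 10 non-hydrogen atoms.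

The reactant `[H]/N=[C:6](/C(=C)C)[CH2:9][CH2:7][NH2:5]` is a single open-chain molecule with two nitrogen atoms. C6 is an imine carbon: it carries a double bond to a nitrogen that bears one hydrogen, and its two further substituents are an isopropenyl group and the methylene carbon C9. C9, with its two hydrogens, is joined to another methylene carbon, C7. C7 carries N5, the nitrogen of a primary amino group with two hydrogens of its own. C6-N5 is the new bond, and it joins the amino nitrogen to the imine carbon. C9-C6 breaks, which takes the two-carbon chain off the imine carbon. C7-N5 breaks, which takes the other end of that chain off the amino nitrogen. C9-C7 rises to a double bond. Two molecules result. C9 and C7 make up ethene `[CH2:9]=[CH2:7]`, each carbon now bearing two hydrogens and the double bond. The other product is the amidine `[H]/N=[C:6](/C(=C)C)[NH2:5]`, where C6 now bears the amino group of N5 in place of C9, beside the imine nitrogen and the isopropenyl group.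

Measured from the minimum at the reactant end of the path, the two barriers share one level, B3LYP-D3(BJ)/def2-SVP, which also gave geometries and harmonic frequencies; the gas counts as ideal, 1 atm, 298.15 K; in this class one molecule passes through the saddle point. To reach a free energy of activation the electronic barrier is corrected for zero-point energy, for thermal enthalpy and, through minus the temperature times its change, for entropy. In free energy the barrier of this step reads 69.2 kcal/mol, in electronic energy 71.8 kcal/mol: they differ by the correction, -2.6 kcal/mol. 387 steps counted for the class: a median correction of -1.9 kcal/mol, four in five between -3.4 kcal/mol and -0.8 kcal/mol; this step's correction lies inside that range. Taking 1.9 kcal/mol off the electronic barrier of each of these steps gave the one in free energy to within 1.5 kcal/mol in at least four cases in five: the margin to keep. The rule's answer for this step is 69.9 kcal/mol, the calculated barrier 69.2 kcal/mol; they part by 0.7 kcal/mol: inside the margin.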